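`C[C:8]1(C)[CH:1]=[CH:6][C:5](c2cccnc2)=[CH:7][S:2]1`

Looking at the drawing, two methyl groups sit on C8, the saturated ring carbon, and C8 is bonded to both S2 and C1. C1 and C6 each carry one hydrogen and share a ring double bond. A pyridyl group sits on C5, and C5 shares the other ring double bond with C7, which carries one hydrogen and is bonded to S2. The ring as drawn has six members.

Here is the step: `C[C:8]1(C)[CH:1]=[CH:6][C:5](c2cccnc2)=[CH:7][S:2]1>>C[C:8](C)=[CH:1]/[CH:6]=[C:5](/c1cccnc1)[CH:7]=[S:2]`.

The step drawn here, read from left to right, is a six-electron ring opening of a 2H-thiopyran, in which the bond from sulfur to the saturated ring carbon breaks, to an open-chain thiocarbonyl compound with a cis middle double bond.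

Reading the two sides against each other, S2-C8 breaks. S2-C7 rises to a double bond, C8-C1 rises to a double bond, and C6-C5 rises to a double bond. C1-C6 drops to a single bond, and C5-C7 drops to a single bond.

The forecaster reasoned that everything except the S2-C8 break is a shift of pi bonds, so it expected a single event in one stage with no intermediate. The forecaster reasoned that a thiocarbonyl group carries a weak pi bond, so the open chain should lie above the ring. The forecaster thought that the two methyl groups and the pyridyl group should lower the open form somewhat but could not overturn that preference. The forecaster concluded that an uphill step should have a late transition state resembling the open chain, with S2-C8 largely broken. The forecaster argued that the sulfur ring should have a higher barrier than its oxygen relatives because the thiocarbonyl group should be harder to form.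

Now for the path itself. Energies are given in electronic energy at B3LYP-D3(BJ)/def2-SVP in the gas phase and a barrier is counted from the minimum at the reactant end of the path, unless something else is named. The charges are IAO charges and the bond orders are of Wiberg's kind, in the IAO basis.

Start with S2-C8: once 3% of the stretch of the path in which the bonds change lies behind, the electronic energy at B3LYP-D3(BJ)/def2-SVP in the gas phase has come to 5.8 kcal/mol above the minimum at the reactant end of the path; S2-C8 measures 2.02 Å (bond order 0.88).

Where does the transition state lie? The transition state is reached at 72% of the stretch of the path in which the bonds change.

Look at S2-C8 again there: once 72% of the stretch of the path in which the bonds change lies behind, the electronic energy at B3LYP-D3(BJ)/def2-SVP in the gas phase has come to 23.6 kcal/mol above the minimum at the reactant end of the path; S2-C8 measures 2.68 Å (bond order 0.25).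

The point at 72% of that stretch is not the path's end: its energy stands 4.1 kcal/mol above the minimum at the product end of the path.

The calculation gives a 19.5 kcal/mol reaction energy between the minima at the two ends of the path, in electronic energy at B3LYP-D3(BJ)/def2-SVP in the gas phase.

How high is the climb? It comes out as a barrier of 31.8 kcal/mol above the minimum at the reactant end of the path, in electronic energy at ωB97M-V/def2-TZVP//B3LYP-D3(BJ)/def2-SVP in the gas phase.

On the path itself, the figure is a barrier of 23.6 kcal/mol above the minimum at the reactant end of the path, in electronic energy at B3LYP-D3(BJ)/def2-SVP in the gas phase.

The blind forecast of 28.0 kcal/mol for the barrier in electronic energy above the minimum at the reactant end of the path at B3LYP-D3(BJ)/def2-SVP in the gas phase came out 4.4 kcal/mol too high.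

On where the saddle point sits, the blind forecast that the transition state would be late holds: at the transition state the breaking bond stands at 77% of its change in bond order; under 40% counts as early and over 60% as late, so it is late; the per cent of the stretch measures something else, the place on the way.

For the shape of the path, the blind forecast that the path would run in one stage holds: the path runs in one stage.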